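What changes when the substrate meets the phenyl vinyl sulfone in `NS(=O)(CCNC([C@H]1N2C(=O)N([C@@H](C2)C=C1C)O[CH:6]F)=O)=O.[CH:7](=[CH2:1])S(=O)(c1ccccc1)=O>>O=C1N2[C@@H](C(=C[C@@H](N1O[C@@H:6]([CH2:1][CH:7]S(=O)(c1ccccc1)=O)F)C2)C)C(=O)NCCS(=O)(N)=O`?

Let us take the bonds as drawn. C6-C1 forms, and no bond breaks. C1-C7, a double bond on the left, falls to a single bond.

The step is an addition of a carbon radical to an alkene with an acceptor group.

Now look at the neighbours of these atoms. C6 bears a hydrogen, a fluorine and an oxygen, and that oxygen is bonded to a ring nitrogen. On the left, C6 also carries the unpaired electron. C1 is the methylene end of the alkene. C7 bears one hydrogen and the sulfur of the phenylsulfonyl group, and on the right the unpaired electron sits on C7, next to that sulfur.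

This leaves three questions. How far apart are C6 and C1 in the transition state? How much has C1-C7 stretched there? And how much energy does the step cost?

Take the lengths. The alkene on the left has C1-C7 of length 1.32 Å at the path's start. The saddle point between the two sides has C6-C1 measuring 2.33 Å in the transition structure, with C1-C7 at 1.34 Å at the saddle point. The structure on the right has C6-C1 of length 1.54 Å at the product end of the path, with a C1-C7 separation of 1.48 Å in the path's last minimum.

Now for the energies. Here we use the setting: gas-phase free energy (low modes after Grimme, at 298 K and 1 atm), with barriers measured from the partners' complex.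

The origin of both energies and geometries is a neural network potential, OrbMol v2.

How high is the climb? The computation shows a barrier of 12.1 kcal/mol. A single arrangement and conformer of the partners was followed, and a lower one is not ruled out.

And where does the step finish? Beside that barrier stands a -17.8 kcal/mol reaction energy, between the two end minima. The potential stands in for ωB97M-V with def2-TZVPD. A hydrogen bond that is not drawn joins a hydrogen on nitrogen of the substrate to a sulfonyl oxygen of the phenyl vinyl sulfone at the start.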